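`COC[C:9]#[C:6][CH2:3][O:7][S:5]C(C)(C)C`

Note to self: begin with the groups. S5 carries a tert-butyl group and is bonded to O7. O7 is bonded to the methylene carbon C3, and C3 is attached to the alkyne carbon C6. The other alkyne carbon, C9, carries a methoxymethyl group.

The step as drawn: `COC[C:9]#[C:6][CH2:3][O:7][S:5]C(C)(C)C>>COC[C:9](=[C:6]=[CH2:3])[S@@:5](C(C)(C)C)=[O:7]`.

The step drawn here, read from left to right, is a [2,3]-sigmatropic rearrangement of a propargylic sulfenate to an allenyl sulfoxide.

Reading the two sides, a new bond C9-S5 forms and C3-O7 breaks. C6-C3 rises to a double bond, and so does O7-S5. C9-C6 drops from a triple to a double bond. The reacting atoms C9, C6, C3, O7 and S5 form a ring of five at the transition state.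

What would one guess from the structures? The forecaster thought sulfur soft and nucleophilic enough to attack C9 readily. The forecaster judged the C3-O7 bond weak and polarized. The chain should let C9 reach S5 easily. The methoxymethyl group was thought to be mostly a spectator. The tert-butyl group should add a small cost in the tight ring. For the energy balance, the forecaster expected the step to run downhill. It reasoned that the strong polar sulfur-oxygen double bond and the new carbon-sulfur bond should outweigh the weak single bonds lost. Turning an alkyne into an allene should give back a part of that driving force.

Now for the height of the climb, and the convention for all that comes: energies are given in electronic energy at ωB97M-V/def2-TZVP//B3LYP-D3(BJ)/def2-SVP in the gas phase and a barrier is counted from the reactant at its lowest located minimum, unless something else is named.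

The calculation gives a barrier of 18.8 kcal/mol at ωB97M-V/def2-TZVP//B3LYP-D3(BJ)/def2-SVP in the gas phase, in electronic energy, above the reactant at its lowest located minimum.

The blind forecast of 20.0 kcal/mol for the barrier in electronic energy above the reactant at its lowest located minimum at ωB97M-V/def2-TZVP//B3LYP-D3(BJ)/def2-SVP in the gas phase came out 1.2 kcal/mol too high, which counts as a hit.

Next on the ladder of energies comes a barrier of 17.4 kcal/mol at ωB97M-V/def2-TZVP//B3LYP-D3(BJ)/def2-SVP in the gas phase, in electronic energy with zero-point energy, above the reactant at its lowest located minimum.

Enthalpy brings a barrier of 17.0 kcal/mol at ωB97M-V/def2-TZVP//B3LYP-D3(BJ)/def2-SVP in the gas phase, in enthalpy, above the reactant at its lowest located minimum.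

Free energy then yields a barrier of 18.7 kcal/mol at ωB97M-V/def2-TZVP//B3LYP-D3(BJ)/def2-SVP in the gas phase, in free energy (harmonic, 1 atm), above the reactant at its lowest located minimum.

Low modes after Grimme bring a barrier of 18.1 kcal/mol at ωB97M-V/def2-TZVP//B3LYP-D3(BJ)/def2-SVP in the gas phase, in free energy (low modes after Grimme, 1 atm), above the reactant at its lowest located minimum.

The standard state of a free energy for a dissolved species is a fixed concentration of that species.

Switching to that standard state gives a barrier of 18.7 kcal/mol at ωB97M-V/def2-TZVP//B3LYP-D3(BJ)/def2-SVP in the gas phase, in free energy (harmonic, 1 M), above the reactant at its lowest located minimum.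

With the Grimme treatment, the same standard state gives a barrier of 18.1 kcal/mol at ωB97M-V/def2-TZVP//B3LYP-D3(BJ)/def2-SVP in the gas phase, in free energy (low modes after Grimme, 1 M), above the reactant at its lowest located minimum.

On to where the step leads.

The path ends with a reaction energy of -4.0 kcal/mol at ωB97M-V/def2-TZVP//B3LYP-D3(BJ)/def2-SVP in the gas phase, in electronic energy, between the minima at the two ends of the path.

The same path also carries a reaction energy of 2.8 kcal/mol at B3LYP-D3(BJ)/def2-SVP in the gas phase, in electronic energy, between the minima at the two ends of the path.

The step also shows a reaction energy of -5.1 kcal/mol at ωB97M-V/def2-TZVP//B3LYP-D3(BJ)/def2-SVP in the gas phase, in electronic energy, between the reactant and the product, each at its lowest located minimum.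

The blind forecast of -20.0 kcal/mol for the reaction energy in electronic energy between the reactant and the product, each at its lowest located minimum at ωB97M-V/def2-TZVP//B3LYP-D3(BJ)/def2-SVP in the gas phase came out 14.9 kcal/mol too low.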